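Given two structures, a forecaster would look for the ends that should join. The step in question is `C[CH:4]=[N+:7]=[N-:1].COC[C:6](C)=[CH2:9]>>COC[C@@:6]1(C)[C@@H:4](C)[N:7]=[N:1][CH2:9]1`. As drawn, from left to right, this step is a 1,3-dipolar cycloaddition of a diazo compound to an alkene. Partner A is `C[CH:4]=[N+:7]=[N-:1]`, which bears N1, C4 and N7, and partner B is `[CH2:9]=[C:6](C)COC`, which bears C6 and C9. In partner A, C4 carries a methyl group and a hydrogen and is joined to N7, and N7 is joined to the terminal N1. In partner B, C9 is a methylene end joined to C6, and C6 carries a methyl group and a methoxymethyl group. The drawn product shows two new bonds, C4-C6 and N1-C9, and a ring of five atoms that holds C4, N7, N1, C9 and C6. C4-N7 drops to a single bond, and C6-C9 drops to a single bond. C6 ends up bearing four carbon neighbours.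

The forecaster reasoned that partner A was an electron-rich dipole and that the alkene of partner B was essentially unactivated. It reasoned that the electronic match would be modest, so the barrier should sit somewhat above that of an acceptor-substituted alkene. The forecaster expected the new quaternary centre at C6 to add a further amount to the barrier. It also reasoned that bond formation at the more substituted C6 would lag. The forecaster expected N1-C9 to be the shorter and more advanced bond, and it expected C4-C6 to be the longer one. The forecaster concluded that both distances would stay far from their single-bond values. The forecaster inferred that the saddle point would lie early on an exothermic ring-forming path.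

The height of the climb is the first question. Unless something else is named, an energy here is an enthalpy at ωB97M-V/def2-TZVP on geometries from B3LYP-D3(BJ)/def2-SVP in the gas phase and a barrier is counted from the complex of the two partners. The electronic energy at the saddle point comes in three terms. The 19.5 kcal/mol of electronic energy to distort partner A, the 10.0 kcal/mol of electronic energy to distort partner B and the electronic interaction energy of -15.9 kcal/mol between them add up to the barrier of 13.6 kcal/mol in electronic energy above the separated molecules at B3LYP-D3(BJ)/def2-SVP in the gas phase. The electronic distortion energy of partner B at B3LYP-D3(BJ)/def2-SVP in the gas phase, 10.0 kcal/mol, is smaller than that of partner A, 19.5 kcal/mol. The frontier orbitals of the partners come next. Partner A has the HOMO of partner A at -5.7 eV at B3LYP-D3(BJ)/def2-SVP and the LUMO of partner A at -1.2 eV at B3LYP-D3(BJ)/def2-SVP. Partner B has the HOMO of partner B at -7.0 eV at B3LYP-D3(BJ)/def2-SVP and the LUMO of partner B at 0.2 eV at B3LYP-D3(BJ)/def2-SVP. The gap from the HOMO of partner A to the LUMO of partner B at B3LYP-D3(BJ)/def2-SVP, 5.9 eV, and the gap from the HOMO of partner B to the LUMO of partner A at B3LYP-D3(BJ)/def2-SVP, 5.8 eV, are about the same. Now the barrier itself. The calculation arrives at a 20.2 kcal/mol barrier in enthalpy above the complex of the two partners at ωB97M-V/def2-TZVP//B3LYP-D3(BJ)/def2-SVP in the gas phase. The blind forecast of 14.0 kcal/mol for the barrier in enthalpy above the complex of the two partners at ωB97M-V/def2-TZVP//B3LYP-D3(BJ)/def2-SVP in the gas phase was 6.2 kcal/mol too low. Past the saddle point lies the closed ring, and the path ends with a reaction energy of -31.5 kcal/mol in enthalpy between the minima at the two ends of the path at ωB97M-V/def2-TZVP//B3LYP-D3(BJ)/def2-SVP in the gas phase.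

The geometry of the saddle point comes next. The optimised structure has a C4-C6 distance of 2.29 Å at the transition state. The forecast of 2.35 Å for C4-C6 was 0.06 Å too long, which counts as a hit. For the other new bond, the same structure has an N1-C9 distance of 2.22 Å. The forecast of 2.20 Å for N1-C9 was 0.02 Å too short, which counts as a hit. In the product the two new bonds reach a C4-C6 distance of 1.56 Å at the product end of the path and an N1-C9 distance of 1.48 Å. Bond orders are Wiberg bond orders in the IAO basis and charges are IAO charges, at B3LYP-D3(BJ)/def2-SVP. At the saddle point the new bonds carry a bond order of 0.34 for C4-C6 at the transition state and a bond order of 0.33 for N1-C9. The older bonds of the partners stand at a bond order of 1.27 for C4-N7, a bond order of 1.54 for C6-C9 and a bond order of 2.26 for N7-N1. In partner A the calculation sets a charge of -0.24 e on C4 at the reactant end of the path beside a charge of -0.13 e on C4 at the transition state. The terminal nitrogen shows a charge of -0.17 e on N1 at the reactant end of the path beside a charge of -0.10 e on N1 at the transition state. Partner B has a charge of 0.02 e on C6 at the reactant end of the path beside a charge of -0.02 e on C6 at the transition state. Its methylene end has a charge of -0.31 e on C9 at the reactant end of the path beside a charge of -0.31 e on C9 at the transition state. How far have the new bonds come? C4-C6 has covered 35% of the way to its product bond order, and N1-C9 has covered 33% of the way to its product bond order. The two forming bonds have made 34% of their change in bond order on average. Along the path the bonds change in one stage, and along the path C4-C6 and N1-C9 change together. C4-C6 and N1-C9 are about equally far along at the transition state. The blind forecast that the transition state would be early holds: the saddle point is early.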